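Two molecules stand on the left of the arrow, and the groups on and next to their reacting atoms can be read straight from the drawing: `[F:6][C:9][F:2].CC(C)(c1cccc([N+](=O)[O-])c1)[C:3]#[CH:5]>>CC(C)(c1cccc([N+](=O)[O-])c1)[C:3]1=[CH:5][C@@:9]1([F:6])[F:2]`. The step drawn here, read from left to right, is an addition of a singlet carbene to an alkyne (a cyclopropene forms).

The carbene carbon C9 bears F6 and F2 and nothing else, so it has two fluorine atoms as its two neighbours, with no hydrogen and no carbon attached. The alkyne is terminal. Its triple bond joins C3 to C5, and its two ends are unlike. C5 bears one hydrogen. C3 bears a quaternary carbon, and that carbon holds two methyl groups and a phenyl ring. The ring carries a nitro group meta to the quaternary carbon, so the nitro group stands out on the ring, separated from the triple bond by the ring carbons and the quaternary carbon. The methyl groups, the phenyl ring and the nitro group appear unchanged on the right of the arrow.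

The drawn changes all lie among C3, C5 and C9. Two bonds form, C9-C5 and C9-C3, and they share C9 as their common end. As drawn, C5-C3 goes from a triple bond to a double bond. Nothing leaves: the two molecules become one, and the product holds every atom of both partners. What is new in the product is a three-membered ring of C3, C5 and C9, with a double bond between C3 and C5. C9 now has four neighbours: C3, C5, F6 and F2.

Barriers from the separated molecules, in electronic energy, in the gas phase, on geometries optimised at B3LYP-D3(BJ)/def2-SVP. Between M06-2X/def2-TZVP and ωB97M-V/def2-TZVP this step's barrier moves by +1.6 kcal/mol: from 9.3 kcal/mol to 10.9 kcal/mol. Eight of ten of the 30 steps of its class computed alike show a move between +0.9 kcal/mol and +1.8 kcal/mol, with a median of +1.6 kcal/mol: this step lies inside that span. Add the class's median to a barrier at M06-2X/def2-TZVP: in eight of ten or more of these steps the sum lay within 0.7 kcal/mol of the barrier at ωB97M-V/def2-TZVP; on a next step of the class allow for as much. For this step too the sum came within the allowance: 10.9 kcal/mol, 0.0 kcal/mol from its barrier at ωB97M-V/def2-TZVP; without the median added the miss is 1.6 kcal/mol; this step is itself among the 30 steps counted.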